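`C[c:5]1[n:2][n:8][cH:11][n:3][n:1]1.CC(C)[C:4](C)=[CH2:10]`

Start with what sits on the reacting atoms. One partner is a six-membered ring of four nitrogens and two carbons. Of those two carbons, C5 carries a methyl group and lies between N1 and N2, while C11 carries a hydrogen and lies between N3 and N8. The other partner is an alkene: C10 is a bare methylene end, and C4 carries a methyl group and an isopropyl group. The reaction as drawn is `C[c:5]1[n:2][n:8][cH:11][n:3][n:1]1.CC(C)[C:4](C)=[CH2:10]>>CC(C)[C@@:4]1(C)[C@H:11]2[N:8]=[N:2][C@:5](C)([N:1]=[N:3]2)[CH2:10]1`. As drawn, from left to right, this step is a Diels-Alder reaction of an azine with an alkene. Two bonds form, C5-C10 and C11-C4. In the product as drawn, N1-N3 and N2-N8 are double bonds, C4-C10 has dropped from a double to a single bond, and C5 and C11 are joined by two bridges of two nitrogens each and by a third bridge of C10 and C4.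

From these groups the forecaster reasoned that the open methylene at C10 would pair with C5 first. It expected C11-C4 to trail, given the methyl and isopropyl groups at C4. The forecaster thought that the alkyl groups on the alkene and the methyl on C5 would roughly offset each other, and it expected a barrier ordinary for such a ring with a simple alkene. The forecaster assumed that the addition would release a lot of energy, and it concluded that the transition state should be central. It also expected the path to run in a single continuous stage.

Now to the calculation. Barriers are counted from the complex of the two partners; unless something else is named they are given in electronic energy, in the gas phase, at B3LYP-D3(BJ)/def2-SVP. Bond orders are Wiberg bond orders in the IAO basis and charges are IAO charges. The bonds to watch are C5-C10 and C11-C4. 27% into the stretch of the path in which the bonds change, the electronic energy at B3LYP-D3(BJ)/def2-SVP in the gas phase stands at 12.7 kcal/mol above the complex of the two partners; C5-C10 is 2.39 Å long (bond order 0.14), C11-C4 is 2.50 Å long (0.11).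

Where does the transition state lie? The transition state comes at 55% of the stretch of the path in which the bonds change. The blind forecast that the transition state would be central holds: the two forming bonds have made 41% of their change in bond order at the transition state, on average: by that measure (under 40% early, over 60% late) it is central; where it lies on the way, in per cent of the stretch, is another measure.

How high is the climb? The calculation gives a barrier in electronic energy above the complex of the two partners at ωB97M-V/def2-TZVP//B3LYP-D3(BJ)/def2-SVP in the gas phase that comes to 20.7 kcal/mol. Next to it stands a barrier in electronic energy above the complex of the two partners at B3LYP-D3(BJ)/def2-SVP in the gas phase that comes to 18.2 kcal/mol. The blind forecast of 21.0 kcal/mol for the barrier in electronic energy above the complex of the two partners at B3LYP-D3(BJ)/def2-SVP in the gas phase was 2.8 kcal/mol too high.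

Do C5-C10 and C11-C4 change together or one after the other? C5-C10 reaches half of its change at 58% of the stretch of the path in which the bonds change, and C11-C4 reaches half of its change at 64% of that stretch. The blind forecast that C5-C10 would change before C11-C4 along the path has the numbers leaning its way: they put C5-C10 ahead, though not by enough on every measure for a firm call. As for the shape of the profile, the forecast that the path would run in one stage holds: the path has a single stage.

The atoms to look at once more are C5, C10, C11 and C4. 98% into the stretch of the path in which the bonds change, the electronic energy at B3LYP-D3(BJ)/def2-SVP in the gas phase stands at 4.4 kcal/mol below the complex of the two partners; C5-C10 is 1.62 Å long (bond order 0.90), C11-C4 is 1.74 Å long (0.83). The point at 98% of that stretch is not the path's end: its energy stands 6.7 kcal/mol above the minimum at the product end of the path. The calculation finds a reaction energy in electronic energy between the minima at the two ends of the path at B3LYP-D3(BJ)/def2-SVP in the gas phase that comes to -11.1 kcal/mol. On the same geometries the more reliable ωB97M-V/def2-TZVP gives this step a reaction energy of -16.5 kcal/mol.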